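`[CuH:3]<-1(<-[CH:4](CN(C(=O)[C@@]2(c3cscc3)C[C@H]2CN)CC=C)=[CH2:2]1)<-[C]1N(C(=C(N1C)C)C)C`

Hydride H3, the alkene C4-C2 held side-on and a carbene carbon sit on copper Cu3. The step is drawn as `[CuH:3]<-1(<-[CH:4](CN(C(=O)[C@@]2(c3cscc3)C[C@H]2CN)CC=C)=[CH2:2]1)<-[C]1N(C(=C(N1C)C)C)C>>[Cu:3]([CH2:2][CH2:4]CN(C(=O)[C@]1(C[C@H]1CN)c1ccsc1)CC=C)<-[C]1N(C(=C(N1C)C)C)C`. At the start Cu3 bears a tetramethyl imidazolylidene carbene. Within the alkene, C2 is a terminal methylene, and C4 bears the rest of the substrate, an amide with another alkene on its nitrogen and a primary amine at the end of its acyl part. What happens here is the shift of a hydride from copper to the inner carbon of a bound alkene. As the drawing has it, C4-H3 forms, and Cu3-H3 and Cu3-C4 break. The carbene stays on Cu3 from start to end. The source of both energies and geometries is a neural network potential named OrbMol v2; the potential was trained to reproduce ωB97M-V/def2-TZVPD, and geometries and energies carry a correction from a small network, which learned at that level from related steps but from none that leave copper on the end carbon.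

Which end of the alkene takes the hydrogen? The drawing set the direction of addition, the calculation did not choose it, and the direction with Cu3 on C4 is not part of this account. Does another group of the substrate compete for the hydride? No other reactive group of the molecule was examined. Which spin state applies? The complex was treated as a singlet at all three points.

How does the hydrogen leave the metal? In the first minimum Cu3-H3 is 1.57 Å, at the transition state 1.61 Å. How far has it travelled towards carbon? At the transition state C4-H3 measures 1.59 Å. Does Cu3 let go of C4 before H3 arrives? Cu3-C4 is 2.05 Å both in the first minimum and at the transition state. What happens to the alkene itself? C4-C2 runs from 1.38 Å in the first minimum to 1.44 Å at the saddle. In the second minimum, Cu3 holds C2 as an alkyl group and the former H3 sits on C4. No bond lengths are quoted for the end, as too few were checked.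

The zero is the first minimum, in gas-phase electronic energy. The hydride shift passes through a saddle point 13.6 kcal/mol above the start. The barrier comes from a single initial conformer. The step ends 18.8 kcal/mol below its start, and the second minimum faces a barrier of 32.4 kcal/mol for the way back. The electronic energies contain no zero-point energy, while a hydrogen moves in this step. Just this one step of the cycle was calculated.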